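Which groups sit at the reacting atoms of `C[C:5](=O)[O:3]/[CH:1]=[CH:2]\[CH:9]=[N:6]\c1ccc(Br)cc1>>C[C:5](=O)[N:6](c1ccc(Br)cc1)/[CH:9]=[CH:2]\[CH:1]=[O:3]`? On the left side, an acetyl group sits on O3, and its carbon, C5, bears a methyl group and a doubly bonded oxygen. A phenyl ring sits on N6, with a bromine para to the nitrogen.

As drawn, from left to right, this step is a 1,5-shift of an acyl group from oxygen to nitrogen.

What lies between O3 and N6 in the reactant? A chain of three carbons lies there, each bearing one hydrogen. C1 is bonded to O3, C2 stands in the middle, and C9 carries the double bond to N6. This makes one end of the chain an enol ester and the other an imine. O3 and C9 are drawn cis across the double bond between C1 and C2.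

What changes at the acetyl carbon? N6-C5 forms and O3-C5 breaks.

What changes along the chain? C1-O3 rises to a double bond, and C2-C1 drops to a single bond. C9-C2 rises to a double bond, and N6-C9 drops to a single bond.

What does the product hold at those atoms? N6 is now an amide nitrogen, bonded to C5, to C9 and to the bromophenyl ring. C1 is an aldehyde carbon, with O3 as its carbonyl oxygen. N6 and C1 are drawn cis across the double bond between C9 and C2.

One level serves throughout, B3LYP-D3(BJ)/def2-SVP, and the energies are electronic; each barrier stands above the reactant at its lowest located minimum; a solvent model enters by single points alone, on the geometries optimised in the gas phase. For this step a barrier of 13.3 kcal/mol in the gas phase stands beside one of 12.8 kcal/mol in a conductor-like polarizable continuum model of acetonitrile; that makes a shift of -0.5 kcal/mol. Looking at all 155 counted steps of this class, the same change of medium shifts the barrier by -1.8 kcal/mol in the median, and by -2.9 kcal/mol to -0.5 kcal/mol in eight of ten; this step belongs to those counted and lies at the upper edge of that span. For a further step that belongs to this class, the barrier in the gas phase less 1.8 kcal/mol serves as the estimate of the one in the conductor-like model of acetonitrile, the margin being 1.3 kcal/mol, the span's greatest distance from the median; no error of a continuum model is in that margin, only the spread of the shift; more than half of the median shift is margin here (1.3 kcal/mol of 1.8 kcal/mol): the direction carries to a further step, the size much less so. Worked through for this step, 13.3 kcal/mol less 1.8 kcal/mol equals 11.5 kcal/mol, while the conductor-like model of acetonitrile gives 12.8 kcal/mol, a distance of 1.3 kcal/mol, inside the margin; the barrier in the gas phase, left as it is, lies 0.5 kcal/mol from the value computed in the conductor-like model of acetonitrile: nearer than the rule's estimate.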